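Start with what is drawn. The reactant `N/C=N\[C:1](=[CH2:9])[NH:7][OH:8]` has a terminal methylene, C9, double-bonded to C1. C1 also carries two nitrogens: N7, which bears the hydroxyl group made of O8 and H8, and the nitrogen of a formamidine arm that ends in an amino group. The product `NC=[N+]=[C:1]([CH3:9])[NH:7][O-:8]` has a methyl group where the methylene was, a bare O8 with a negative formal charge, and a positive formal charge on the formamidine nitrogen next to C1. So one hydrogen moves. O8-H8 breaks. C9-H8 forms. C1-C9 drops to a single bond, and the bond from C1 to the formamidine nitrogen rises to a double bond. The atoms H8, O8, N7, C1 and C9 make up a ring of five at the transition state.

From the structures alone, the forecaster reasoned that the product separates charge and should therefore sit high above the neutral reactant when nothing surrounds it. The forecaster concluded that the transition state would be late for that reason. It reasoned that in a shift of this kind the donor bond to hydrogen should loosen before the acceptor bond tightens, so it expected O8-H8 to change before C9-H8. The forecaster pictured both events in a single motion and expected no intermediate. The forecaster argued that the hydrogen would have to reach a carbon orbital awkwardly placed for the ring, and it thought much of the charge separation would have to be built on the way up, so it expected a high barrier.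

Two conventions come before the walk along the path. For the energies, energies are given in electronic energy at B3LYP-D3(BJ)/def2-SVP in the gas phase, unless something else is named, and a barrier is counted from the minimum at the reactant end of the path. For the bonds, by bond order is meant the Wiberg bond order in the IAO basis.

The place to look is the top of the climb, where H8 sits between its two partners. There, 58% into the stretch of the path in which the bonds change, the electronic energy at B3LYP-D3(BJ)/def2-SVP in the gas phase stands at 21.2 kcal/mol above the minimum at the reactant end of the path; C9-H8 is 1.44 Å long (bond order 0.47), O8-H8 is 1.27 Å long (0.43). As for where the saddle point lies, the transition state comes at 58% of the stretch of the path in which the bonds change. On its position: the blind forecast that the transition state would be late does not hold: judged by how far the bond changes have come, the transition state is central. For the two bonds to hydrogen at that point, O8-H8 and C9-H8 are about equally far along at the transition state. On the sequence: the blind forecast that O8-H8 would change before C9-H8 along the path stays open: the calculation does not settle it.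

What does the climb cost? The calculation gives a 21.2 kcal/mol barrier in electronic energy above the minimum at the reactant end of the path at B3LYP-D3(BJ)/def2-SVP in the gas phase. A second calculation on the same geometries gives a 25.3 kcal/mol barrier in electronic energy above the minimum at the reactant end of the path at ωB97M-V/def2-TZVP//B3LYP-D3(BJ)/def2-SVP in the gas phase. On the height: the blind forecast of 46.0 kcal/mol for the barrier in electronic energy above the minimum at the reactant end of the path at B3LYP-D3(BJ)/def2-SVP in the gas phase came out 24.8 kcal/mol too high.

Beyond the top, the thing to watch is H8 settling on C9, and what the energy is once the methyl group is in place. Close to the product end, 95% into the stretch of the path in which the bonds change, the electronic energy at B3LYP-D3(BJ)/def2-SVP in the gas phase stands at 0.3 kcal/mol above the minimum at the reactant end of the path; C9-H8 is 1.11 Å long (bond order 0.89), O8-H8 is 1.91 Å long (0.05). At this level, the product end lies lower than the forecaster expected when it placed the product high above the reactant. On the shape of the path as a whole: the blind forecast that the path would run in one stage holds: the path has a single stage.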